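`C/[CH:3]=[CH:8]/[CH2:4][O:2][c:12]1[cH:13][cH:11][c:9](F)[cH:10][cH:1]1>>C[C@H:3]([CH:8]=[CH2:4])[C@H:13]1[C:12](=[O:2])[CH:1]=[CH:10][C:9](F)=[CH:11]1`

`CO[c:9]1[cH:11][cH:13][c:12]([O:2][CH2:4]/[CH:8]=[CH:3]/C)[cH:1][cH:10]1>>CO[C:9]1=[CH:11][C@@H:13]([C@H:3](C)[CH:8]=[CH2:4])[C:12](=[O:2])[CH:1]=[CH:10]1`

As drawn, from left to right, either reaction is a Claisen-type [3,3]-sigmatropic rearrangement of an allyl vinyl or allyl aryl ether, sulfide or amine.

The single change between the two structures stands on C9 of the benzene ring: the fluoro member carries a fluorine atom there, the methoxy member a methoxy group. Apart from that, the two reactants are the same molecule, an aryl ether in which O2 joins ring atom C12 to the methylene carbon C4 of a butenyl chain; the chain's double bond is C8-C3, and C3 bears a methyl group. In both reactions the new bond C13-C3 forms, between a ring carbon next to C12 and the methyl-bearing alkene carbon, and O2-C4 breaks. C12-O2 and C4-C8 each rise to a double bond, and C8-C3 drops to a single bond. In the ring, C11-C9 and C10-C1 each rise to a double bond, and C13-C11 and C13-C12 each drop to a single bond. C9 is neither one of the atoms of the two bonds that form or break nor bonded to one of them: it lies opposite C12, with C11 between it and C13. Each product is a cyclohexadienone with its ketone at C12, and C13 carries a hydrogen and a side chain in which C3 holds the methyl group and C8 and C4 form a terminal alkene.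

Either member's barrier starts from the reactant at its lowest located minimum; the energies at both levels rest on the geometries optimised at B3LYP-D3(BJ)/def2-SVP; the kind of energy and the medium stay the same throughout: electronic energy, in the gas phase; at 1.0 kcal/mol or less a gap counts as too close to call.

At B3LYP/def2-SVP the calculation gives 38.6 kcal/mol for the fluoro member and 37.1 kcal/mol for the methoxy member: the two lie 1.5 kcal/mol apart, and the methoxy member has the lower barrier.

At B3LYP-D3(BJ)/def2-SVP, the fluoro member has a barrier of 34.2 kcal/mol and the methoxy member one of 32.4 kcal/mol; between the two lies a gap of 1.8 kcal/mol, the methoxy member being the lower.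

Between B3LYP/def2-SVP and B3LYP-D3(BJ)/def2-SVP the two barriers move by -4.4 kcal/mol (the fluoro member) and -4.7 kcal/mol (the methoxy member); with its sign, as the methoxy member's barrier less the fluoro member's, the gap reads -1.5 kcal/mol and then -1.8 kcal/mol: a move of 0.3 kcal/mol.

Among 1,500 counted pairs that 1,538 reactions of the class form, the same change of level moves a barrier by 3.3 kcal/mol in the median and a pair's gap by 0.5 kcal/mol, sizes without sign; eight of ten gaps move by 1.0 kcal/mol or less; of the 877 pairs whose gap is called at B3LYP/def2-SVP, the order at B3LYP-D3(BJ)/def2-SVP is the same in 732, the reverse in none and too close to call in 145; this pair is one of those counted.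

Where a further pair of the class comes in, the gap at B3LYP-D3(BJ)/def2-SVP is estimated as the gap at B3LYP/def2-SVP, plus or minus 1.0 kcal/mol in eight cases of ten; against a gap's 0.5 kcal/mol, a barrier's own median move is 3.3 kcal/mol: twice as much or more; none of these numbers says how accurate either level is.

This pair's own move of the gap, 0.3 kcal/mol, lies within the 1.0 kcal/mol that covers eight cases of ten; the pair's order holds: the methoxy member has the lower barrier at B3LYP/def2-SVP and at B3LYP-D3(BJ)/def2-SVP.

How often such an estimate holds was counted on some computed cases of the class; for further cases it may hold less often.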